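Which groups sit on or next to the reacting atoms? The step as drawn is `C[C:5](=[O:2])[O:1][CH2:4][C@H:9](C)C(F)(F)F>>C[C:5]([OH:2])=[O:1].C[C:9](C(F)(F)F)=[CH2:4]`. As drawn, from left to right, this step is an ester pyrolysis (syn elimination of an acid from a carboxylic or carbonic ester).

What is the reactant? It is an acetate ester. C5 is the carbonyl carbon: it bears a methyl group, the doubly bonded O2 and the singly bonded O1. O1 links C5 to the methylene carbon C4, the alcohol side of the ester. Next to C4 stands C9, a stereocentre that bears four different substituents: C4, a methyl group, a trifluoromethyl group and H9. The three fluorine atoms sit on the trifluoromethyl carbon, one bond away from C9, and none of them is a reacting atom.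

How are the reacting atoms linked? They make an open chain in the reactant, in the order O2, C5, O1, C4, C9, H9. The two ends of that chain, O2 and H9, share no bond there. At the saddle point the reacting atoms form a ring of six atoms.

Which bonds change? H9 passes from C9 to O2: the H9-C9 bond breaks and H9-O2 is the new bond. The C4-O1 bond breaks, and the one molecule parts in two. C9-C4 rises to a double bond. On the ester side, O1-C5 rises to a double bond and C5-O2 drops to a single bond.

What comes out? One product is acetic acid, `C[C:5](=[O:1])[OH:2]`, with the former H9 on O2. The other is the alkene `[CH2:4]=[C:9](C)C(F)(F)F`, with a methylene end at C4 and with the methyl and trifluoromethyl groups on C9.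

Geometries from B3LYP-D3(BJ)/def2-SVP; on them electronic energies in the gas phase, barriers from the reactant at its lowest located minimum. This step's barrier is 53.8 kcal/mol at M06-2X/def2-TZVP and 51.2 kcal/mol at ωB97M-V/def2-TZVP: it moves by -2.6 kcal/mol. Eight of ten of the 95 steps of its class computed alike show a move between -2.8 kcal/mol and -1.7 kcal/mol, with a median of -2.4 kcal/mol: this step lies inside that span. Add the class's median to a barrier at M06-2X/def2-TZVP: in eight of ten or more of these steps the sum lay within 0.7 kcal/mol of the barrier at ωB97M-V/def2-TZVP; on a next step of the class allow for as much. For this step the sum is 51.4 kcal/mol and the barrier at ωB97M-V/def2-TZVP 51.2 kcal/mol: 0.2 kcal/mol apart, within the allowance; taken as it is, the barrier at M06-2X/def2-TZVP misses that at ωB97M-V/def2-TZVP by 2.6 kcal/mol; this step is one of the 95 steps counted.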